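The question: for the step `COC(=O)c1ccc([C@H:4]2[CH2:3][C:5](OC)=[N:1]2)cc1>>COC(=O)c1ccc(/[CH:4]=[N:1]/[C:5](OC)=[CH2:3])cc1`, how high is the barrier at each level of theory applied to it, and what does each level do to the number from the geometry's own level?

C3-C4 has to break, and it is the one bond of the drawing that breaks. In the same step C3-C5 rises to a double bond, N1-C4 rises to a double bond, and C5-N1 drops to a single bond. No pair of atoms that stands apart in the reactant ends up bonded in the product. The reactant holds a ring of four atoms, three carbons and one nitrogen. C4 carries a hydrogen and a benzene ring with a methyl ester group at the opposite ring position, C5 carries a methoxy group, and C3 is a methylene carbon. Cutting C3-C4 opens this ring to a chain of the same four atoms, running from C4 through N1 and C5 to C3, and each group stays on its atom. The step drawn here, read from left to right, is a four-electron ring opening of a 1-azetine.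

The saddle point of this step and the minima on both sides were optimised at B3LYP-D3(BJ)/def2-SVP, and that is the geometry's own level. Every other level named below is a single point on those same structures. Three things are open. What does each other level do to the barrier? How high is the barrier at each level? What is the energy of the product against the reactant at each level? Barriers are counted from the reactant at its lowest located minimum; unless something else is named they are given in electronic energy, in the gas phase, at B3LYP-D3(BJ)/def2-SVP.

Take the shifts in turn. The nearest name carries the same basis set. Set against B3LYP-D3(BJ)/def2-SVP, B3LYP/def2-SVP//B3LYP-D3(BJ)/def2-SVP moves the barrier, counted from the reactant at its lowest located minimum, by 0.1 kcal/mol, which counts as about the same, both in electronic energy in the gas phase. The next level differs in both parts of its name. Set against B3LYP-D3(BJ)/def2-SVP, M06-2X/6-311+G(d,p)//B3LYP-D3(BJ)/def2-SVP raises the barrier, counted from the reactant at its lowest located minimum, by 4.9 kcal/mol, both in electronic energy in the gas phase. Two levels remain, and they share one basis set. Set against B3LYP-D3(BJ)/def2-SVP, ωB97M-V/def2-TZVP//B3LYP-D3(BJ)/def2-SVP raises the barrier, counted from the reactant at its lowest located minimum, by 5.4 kcal/mol, both in electronic energy in the gas phase. For the other member of the pair, set against B3LYP-D3(BJ)/def2-SVP, ωB97X-D/def2-TZVP//B3LYP-D3(BJ)/def2-SVP raises the barrier, counted from the reactant at its lowest located minimum, by 6.1 kcal/mol, both in electronic energy in the gas phase.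

With the shifts in hand, the barriers themselves come in the same order of levels, with the geometry's own level at the head. Keeping the structures of the saddle point and of the minima on both sides as B3LYP-D3(BJ)/def2-SVP gave them, the barrier in electronic energy above the reactant at its lowest located minimum in the gas phase is 29.0 kcal/mol at B3LYP-D3(BJ)/def2-SVP, 28.9 kcal/mol at B3LYP/def2-SVP, 33.8 kcal/mol at M06-2X/6-311+G(d,p), 34.4 kcal/mol at ωB97M-V/def2-TZVP and 35.1 kcal/mol at ωB97X-D/def2-TZVP.

Now the two sides of the step, the open chain against the ring, in the same order. At the geometry's own level the ring opening comes to a -5.6 kcal/mol reaction energy in electronic energy between the separate, relaxed molecules of the two sides at B3LYP-D3(BJ)/def2-SVP in the gas phase. Beside it stands a -6.2 kcal/mol reaction energy in electronic energy between the separate, relaxed molecules of the two sides at B3LYP/def2-SVP//B3LYP-D3(BJ)/def2-SVP in the gas phase. The next level gives a -0.3 kcal/mol reaction energy in electronic energy between the separate, relaxed molecules of the two sides at M06-2X/6-311+G(d,p)//B3LYP-D3(BJ)/def2-SVP in the gas phase. The pair that shares one basis set has a 1.7 kcal/mol reaction energy in electronic energy between the separate, relaxed molecules of the two sides at ωB97M-V/def2-TZVP//B3LYP-D3(BJ)/def2-SVP in the gas phase and a 1.8 kcal/mol reaction energy in electronic energy between the separate, relaxed molecules of the two sides at ωB97X-D/def2-TZVP//B3LYP-D3(BJ)/def2-SVP in the gas phase.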